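Which bonds change when this ring opens, and how high is the barrier? Start with what the drawing puts on the reacting atoms: `C[C@@H:5]1[O:8][O:7][O:2][C@H:4]1C>>C[CH:5]=[O:8].C/[CH:4]=[O+:2]\[O-:7]`. As drawn, from left to right, this step is a cycloreversion of a primary ozonide to a carbonyl oxide and a carbonyl compound. C4 and C5 each carry a methyl group and a hydrogen. The reactant is a five-membered ring of two carbons and three oxygens, in which C4 is bonded to O2, C5 to O8, and O7 stands between O2 and O8. Two ring bonds break, C4-C5 and O7-O8, and two molecules result. In the carbonyl compound `C[CH:5]=[O:8]`, O8-C5 rises to a double bond. In the carbonyl oxide `C/[CH:4]=[O+:2]\[O-:7]`, C4-O2 rises to a double bond, O2 bears a formal positive charge, and O7, now an end atom, bears a formal negative charge. Gas phase, electronic energies, barriers from the reactant at its lowest located minimum; the geometries come from B3LYP-D3(BJ)/def2-SVP. The barrier of this step: 27.7 kcal/mol at M06-2X/def2-TZVP; 26.3 kcal/mol at ωB97M-V/def2-TZVP; the move, -1.4 kcal/mol. For that change the class's median is -1.4 kcal/mol over 31 steps computed alike; eight of ten lie between -1.8 kcal/mol and -1.3 kcal/mol; this step lies inside that span. What to allow for on a next step of this class computed alike: 0.4 kcal/mol around the barrier at M06-2X/def2-TZVP with the class's median added, as in eight of ten or more of these steps. Two distances for this step: 1.4 kcal/mol between its barriers at M06-2X/def2-TZVP and at ωB97M-V/def2-TZVP as they stand, 0.0 kcal/mol once the median is added (26.3 kcal/mol): the latter is within the allowance. This step belongs to the 31 steps counted. ωB97M-V/def2-TZVP puts the barriers of this class too high, and here B3LYP-D3(BJ)/def2-SVP happens to be the better guide: in the gas phase it gives this step an electronic barrier of 16.6 kcal/mol above the reactant at its lowest located minimum.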